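`C[CH:6]=[N+:5]=[N-:1].C[C:3](C)=[CH2:7]`

Start with the ring. Five atoms take part: C6, N5 and N1 come from `C[CH:6]=[N+:5]=[N-:1]`, C3 and C7 from `[CH2:7]=[C:3](C)C`. In the drawn structures C6-C3 forms and N1-C7 forms, and these two new bonds close the five-membered ring of `C[C@@H:6]1[N:5]=[N:1][CH2:7][C:3]1(C)C`. C3 carries two methyl groups, C7 is a methylene end, and C6 bears one methyl group and one hydrogen. The whole change, with its labels, is `C[CH:6]=[N+:5]=[N-:1].C[C:3](C)=[CH2:7]>>C[C@@H:6]1[N:5]=[N:1][CH2:7][C:3]1(C)C`.

So much can be read from the drawings. How high is the saddle point between the two sides? That question cannot be answered until one knows what is being asked. Which kind of energy is meant? From which starting point does the count run? On which geometries, with which method, in which medium? A convention comes before any figure: unless something else is named, an energy here is an electronic energy at ωB97M-V/def2-TZVP on geometries from B3LYP-D3(BJ)/def2-SVP in the gas phase, and a barrier is counted from the separated molecules.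

Under that convention the calculation finds a barrier of 18.6 kcal/mol in electronic energy above the separated molecules at ωB97M-V/def2-TZVP//B3LYP-D3(BJ)/def2-SVP in the gas phase.

Now the starting point. Is there another place from which the same climb can be counted, and what does it come to from there? For the same saddle point the computed answer is a barrier of 22.0 kcal/mol in electronic energy above the complex of the two partners at ωB97M-V/def2-TZVP//B3LYP-D3(BJ)/def2-SVP in the gas phase.

How far apart do the two zeros lie at the level that supplied the geometries? There, counted from the complex of the two partners the barrier in electronic energy at B3LYP-D3(BJ)/def2-SVP in the gas phase is 4.8 kcal/mol higher than counted from the separated molecules. One caution: in a basis of this size each partner borrows the other's basis functions once the two are close, which lowers the complex and the transition state by a few kcal/mol against the separated molecules (basis-set superposition).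

Next the method. The geometries stay as they are and only the energy evaluation is exchanged. What does each one give for the same climb? Side by side, with the saddle point and the minima on both sides kept as optimised at B3LYP-D3(BJ)/def2-SVP, the barrier in electronic energy above the separated molecules in the gas phase comes to 14.9 kcal/mol at B3LYP-D3(BJ)/def2-SVP, 17.3 kcal/mol at M06-2X/6-311+G(d,p), 14.5 kcal/mol at PBE0-D3(BJ)/def2-SVP, 20.3 kcal/mol at ωB97X-D/def2-TZVP and 18.6 kcal/mol at ωB97M-V/def2-TZVP. Each can also be held against the level of the geometries. In the one case, set against B3LYP-D3(BJ)/def2-SVP, M06-2X/6-311+G(d,p)//B3LYP-D3(BJ)/def2-SVP raises the barrier, counted from the separated molecules, by 2.4 kcal/mol, both in electronic energy in the gas phase. In another, set against B3LYP-D3(BJ)/def2-SVP, PBE0-D3(BJ)/def2-SVP//B3LYP-D3(BJ)/def2-SVP moves the barrier, counted from the separated molecules, by 0.4 kcal/mol, which counts as about the same, both in electronic energy in the gas phase. In the third, set against B3LYP-D3(BJ)/def2-SVP, ωB97X-D/def2-TZVP//B3LYP-D3(BJ)/def2-SVP raises the barrier, counted from the separated molecules, by 5.4 kcal/mol, both in electronic energy in the gas phase.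

The medium remains. What does a continuum around the molecules do to the count? For acetonitrile, going from the gas phase to the SMD (solvation model based on density) continuum model of acetonitrile at B3LYP-D3(BJ)/def2-SVP, in electronic energy, moves the barrier, counted from the separated molecules, by 0.3 kcal/mol, which counts as about the same. With the other model of that solvent, going from the gas phase to a conductor-like polarizable continuum model of acetonitrile at B3LYP-D3(BJ)/def2-SVP, in electronic energy, moves the barrier, counted from the separated molecules, by 0.8 kcal/mol, which counts as about the same. For toluene, going from the gas phase to the SMD (solvation model based on density) continuum model of toluene at B3LYP-D3(BJ)/def2-SVP, in electronic energy, moves the barrier, counted from the separated molecules, by 0.4 kcal/mol, which counts as about the same. And lastly, going from the gas phase to a conductor-like polarizable continuum model of toluene at B3LYP-D3(BJ)/def2-SVP, in electronic energy, moves the barrier, counted from the separated molecules, by 0.5 kcal/mol, which counts as about the same.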